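The forecaster saw the structures of this step, the bonds that change, the level, the medium and what was asked, and it saw no number from the calculation. The step as drawn is `c1(nc(co1)-c1ccccc1)C[N:7]([C@@H](c1ccccc1)C)CCC[CH2:8][Br:4]>>C1[CH2:8][N+:7]([C@H](C)c2ccccc2)(CC1)Cc1occ(-c2ccccc2)n1.[Br-:4]`. The drawing shows a displacement of bromide by an amine of the same chain, which closes a ring. In the reactant, N7 bears a phenylethyl group, an oxazolylmethyl group with a phenyl substituent on the oxazole ring, and a chain of four carbons whose terminal carbon C8 carries Br4. Between the drawn structures, N7-C8 forms and C8-Br4 breaks. The product side shows a cation with a five-membered ring, next to a bromide anion.

The forecaster reasoned that the nitrogen lone pair would attack C8 from the back side and expel bromide. A neutral molecule would give separated charges in the gas phase, and the forecaster judged this to be the main contribution to the barrier. The closure should be cheap in entropy, and bromide should be a good leaving group. The two large groups on nitrogen should hinder the attack, and the oxazole ring should slightly reduce the nucleophilicity of the nitrogen. The tether should also bend the angle at C8 away from linear at some cost. From this balance the forecaster inferred a single figure for the barrier. The forecaster expected a late transition state because the step would be uphill in the gas phase, with charge separation developing. The forecaster expected C8-Br4 to be heavily stretched, with much ionic character. N7-C8 should be fairly advanced, and the tether should favour a moderately tight nitrogen contact.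

Both geometries and energies were computed with OrbMol v2 (a neural network potential). Gas-phase free energy (298 K, 1 atm, low modes treated after Grimme) is meant, measured from the starting minimum. For this ring closure the calculation returns a barrier of 31.7 kcal/mol. The blind forecast of 24.5 kcal/mol for the barrier proved 7.2 kcal/mol too low. The same step has a 15.0 kcal/mol reaction energy, from one end of the path to the other, the products lying together as an ion pair. The path was followed from one initial conformer.

The geometry of the saddle point comes next. The bond orders are Wiberg's, by GFN2-xTB. The optimised structure carries N7-C8 with a bond order of 0.37 at the saddle point and C8-Br4 with a bond order of 0.50. For the bond to bromine, the computed structures show a C8-Br4 separation of 1.95 Å at the reactant end of the path and a C8-Br4 distance of 2.58 Å at the saddle. The forecast of 2.62 Å for C8-Br4 proved 0.04 Å too long. The new bond to nitrogen has an N7-C8 separation of 1.53 Å in the path's last minimum and an N7-C8 distance of 1.99 Å in the transition structure. The forecast of 2.05 Å for N7-C8 proved 0.06 Å too long. The potential aims to copy ωB97M-V/def2-TZVPD. The uphill reaction energy belongs to the gas phase. A polar solvent stabilises the ammonium and bromide ions, and there such a ring closure runs downhill.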